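`[H]/N=[C:4](\C)[C:5](=[C:6]=C)[C-:1]=[NH2+:8]`

Three atoms carry this step: C1, C4 and C5, and at the saddle point they form a ring of three. Let me read it off the structures. I start from `[H]/N=[C:4](\C)[C:5](=[C:6]=C)[C-:1]=[NH2+:8]`. C5 holds three things here: the imine carbon C4, the allene carbon C6, and C1. C1 bears a formal negative charge and is drawn with a double bond to N8, which bears the positive one. The product is `[H]/N=[C:4](\C)[C:1](=[C:5]=[C:6]=C)[NH2:8]`. There C4 sits on C1. The charges are gone from the drawing.

I commit to the bond changes. C1-C4 forms. C4-C5 breaks. That is a shift of the imine group from one carbon to its neighbour. C1-N8 drops to a single bond, and N8 becomes a plain amino nitrogen. C1-C5 rises to a double bond. C5 has given up its substituent and now stands inside a chain of three cumulated double bonds that begins at C1.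

Now I need energies, and I fix the convention: energies are given in electronic energy at B3LYP-D3(BJ)/def2-SVP in the gas phase, unless something else is named, and a barrier is counted from the minimum at the reactant end of the path. The saddle point and the minima on both sides were optimised at that level. The other three levels are single points on those geometries.

My questions are these. How high is the climb at the geometry's own level? What does each other level make of it? How far does the number move from level to level?

I take the barriers in one row, and the calculation gives this result: on the geometries optimised at B3LYP-D3(BJ)/def2-SVP, the saddle point's and those of the minima on both sides, the barrier in electronic energy above the minimum at the reactant end of the path in the gas phase comes to 35.4 kcal/mol at B3LYP-D3(BJ)/def2-SVP, 34.5 kcal/mol at B3LYP/def2-SVP, 36.0 kcal/mol at M06-2X/def2-TZVP and 39.6 kcal/mol at ωB97M-V/def2-TZVP.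

Next the reaction energies, in the same order of levels. The calculation gives a reaction energy of -29.2 kcal/mol in electronic energy between the minima at the two ends of the path at B3LYP-D3(BJ)/def2-SVP in the gas phase. Then comes a reaction energy of -30.1 kcal/mol in electronic energy between the minima at the two ends of the path at B3LYP/def2-SVP//B3LYP-D3(BJ)/def2-SVP in the gas phase. The third level gives a reaction energy of -27.1 kcal/mol in electronic energy between the minima at the two ends of the path at M06-2X/def2-TZVP//B3LYP-D3(BJ)/def2-SVP in the gas phase. The fourth gives a reaction energy of -22.8 kcal/mol in electronic energy between the minima at the two ends of the path at ωB97M-V/def2-TZVP//B3LYP-D3(BJ)/def2-SVP in the gas phase.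

Now the shifts of the barrier, level by level. Set against B3LYP-D3(BJ)/def2-SVP, B3LYP/def2-SVP//B3LYP-D3(BJ)/def2-SVP moves the barrier, counted from the minimum at the reactant end of the path, by 0.9 kcal/mol, which counts as about the same, both in electronic energy in the gas phase. Set against B3LYP-D3(BJ)/def2-SVP, M06-2X/def2-TZVP//B3LYP-D3(BJ)/def2-SVP moves the barrier, counted from the minimum at the reactant end of the path, by 0.6 kcal/mol, which counts as about the same, both in electronic energy in the gas phase. Set against B3LYP-D3(BJ)/def2-SVP, ωB97M-V/def2-TZVP//B3LYP-D3(BJ)/def2-SVP raises the barrier, counted from the minimum at the reactant end of the path, by 4.2 kcal/mol, both in electronic energy in the gas phase.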